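What has to happen to the bonds in this reaction: `C[Si](C)(C)[C:1]1=[C:8](C)[N:5](C)[C:9](=[O:3])[C:4]1=O>>C[Si](C)(C)[C:1](/[C:8](C)=[N:5]/C)=[C:4]=O.[C-:9]#[O+:3]`?

The two bonds to break are N5-C9 and C9-C4, and both of them sit at C9.

As drawn, from left to right, this step is a loss of carbon monoxide from a pyrrole-2,3-dione to an imidoylketene.

The reactant `C[C:8]1=[C:1]([Si](C)(C)C)[C:4](=O)[C:9](=[O:3])[N:5]1C` is a five-membered ring of C1, C8, N5, C9 and C4. C1 carries a trimethylsilyl group, C8 carries a methyl group, and N5 carries a second methyl group. C4 is a ketone carbon bonded to C1, and C9, double-bonded to O3, is an amide carbon on N5. No bond forms between atoms that start apart. Breaking both bonds at C9 opens the ring and frees C9 with O3 as `[C-:9]#[O+:3]`, drawn with a triple bond between them, a formal negative charge on C9 and a formal positive charge on O3. In the open chain, N5-C8 rises to a double bond, C1-C8 drops to a single bond, and C4-C1 rises to a double bond. In `C/[N:5]=[C:8](\C)[C:1](=[C:4]=O)[Si](C)(C)C`, C4 is the middle carbon of a ketene unit, double-bonded to C1 and to its oxygen.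

One level serves throughout, B3LYP-D3(BJ)/def2-SVP, and the energies are electronic; no structure was relaxed in a solvent model: each such model acts on the gas-phase geometries as they are; the zero of every barrier is the reactant at its lowest located minimum. This step's barrier is 51.0 kcal/mol in a conductor-like polarizable continuum model of acetonitrile and 52.4 kcal/mol in the SMD (solvation model based on density) continuum model of acetonitrile: the change of model shifts the barrier by +1.4 kcal/mol. Among the steps counted for the class, 245 in all, the shifts centre on a median of +1.6 kcal/mol, with eight of ten inside +1.3 kcal/mol to +1.9 kcal/mol; this step is one of the counted; it lies within that span. For a further step that belongs to this class, the barrier in the SMD model of acetonitrile is estimated as the one in the conductor-like model of acetonitrile plus 1.6 kcal/mol, the margin being 0.3 kcal/mol, the farthest that the span runs from its median; the margin takes up the spread of the shift: how near a continuum model comes to a real solvent is another matter. Carried out on this step, the rule gives 51.0 kcal/mol plus 1.6 kcal/mol, that is 52.6 kcal/mol, beside 52.4 kcal/mol computed in the SMD model of acetonitrile, so that 0.2 kcal/mol lies between the two, inside the margin; had nothing been added, 1.4 kcal/mol would lie between the two.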